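The forecaster saw the drawing and nothing of the calculation: `CC(=O)c1ccc(/[CH:7]=[CH:3]/[CH2:4][O:1][C:2]#[N:8])cc1>>CC(=O)c1ccc([C@H:7]([CH:3]=[CH2:4])[N:8]=[C:2]=[O:1])cc1`. It pictured six electrons moving in a single loop through a cycle of atoms, with no polar intermediate along the way.

As drawn, from left to right, this step is a [3,3]-sigmatropic rearrangement of an allylic cyanate or thiocyanate to an isocyanate or isothiocyanate.

I read the drawing myself before going on. The chain runs from the ring to C7, then C3, then C4, then O1, then C2, then N8. C7 and C3 share a double bond. C4 is a methylene end bound to O1. C2 is joined to N8 by a triple bond. The ring at C7 is a benzene ring of six carbons, and it carries an acetyl group in the para position.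

Now the bonds. O1-C4 breaks. N8-C7 forms. That is one bond made and one bond lost. The rest moves with them. C4-C3 rises to a double bond. C3-C7 drops to a single bond. C2-O1 rises to a double bond. N8-C2 goes from triple to double as drawn. At the transition state the reacting atoms form a ring of six atoms. I commit to that frame and turn to the forecaster's reasoning.

The forecaster reasoned that the isocyanate would be the more stable arrangement. It concluded that the step should run strongly downhill. It reasoned that such a step should have its transition state shifted toward the reactant side. The forecaster expected O1-C4 to be stretched only in part, and it expected N8-C7 to be still long. The forecaster expected the aryl ring at C7 to lose its conjugation on the way to the product, and it expected that loss to add slightly to the barrier. It guessed one figure for the barrier and one distance for each of the two bonds. The forecaster concluded that the transition state would be early.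

Now I go to the calculation, one item at a time. The saddle point is genuine: it carries a single imaginary frequency of 234i cm-1.

I take the oxygen side next. The path opens with O1-C4 measuring 1.48 Å at the reactant end of the path. At the saddle point the structure has O1-C4 measuring 2.10 Å at the transition state. The forecast of 1.97 Å for O1-C4 turned out 0.13 Å too short, which counts as a hit.

Then the nitrogen side. The finished bond comes out as N8-C7 measuring 1.45 Å at the product end of the path. The saddle point has N8-C7 measuring 2.50 Å at the transition state. The forecast of 2.30 Å for N8-C7 turned out 0.20 Å too short.

What does the motion over the saddle look like? O1-C4 makes up 68% of the stretching of the two forming and breaking bonds in the imaginary mode. On the other side, N8-C7 makes up 32% of the stretching of the two forming and breaking bonds in the imaginary mode.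

I need a scale for how far each bond has come. The bond orders are of Wiberg's kind, in the IAO basis and the charges are IAO charges, at B3LYP-D3(BJ)/def2-SVP. For the two bonds that break and form, the saddle point shows a bond order of 0.30 for O1-C4 at the transition state and a bond order of 0.15 for N8-C7. The cyano unit has a bond order of 1.53 for C2-O1 and a bond order of 2.38 for N8-C2. The allyl part has a bond order of 1.46 for C4-C3 and a bond order of 1.46 for C3-C7.

How far along is that? On the breaking side, O1-C4 stands at 65% of its change in bond order. On the forming side, N8-C7 stands at 16% of its change in bond order. Then the mean: on average the two forming and breaking bonds stand at 40% of their change in bond order. Now the look of the saddle point: the blind forecast that the transition state would be early does not hold: this is a central transition state. The calculation assigns it a synchronicity of 0.39 at the transition state. I compare the two bonds at that point: at the transition state, O1-C4 is further along than N8-C7. As for the sequence, along the path O1-C4 changes before N8-C7. And the overall form of the step: the path runs in one stage.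

Next I look at the charges, atom by atom. The oxygen goes from O1 with a charge of -0.29 e at the reactant end of the path to O1 with a charge of -0.39 e at the transition state. The nitrogen goes from N8 with a charge of -0.32 e at the reactant end of the path to N8 with a charge of -0.43 e at the transition state.

Energies come at the end. The setting, unless another is named: electronic energy, ωB97X-D/def2-TZVP//B3LYP-D3(BJ)/def2-SVP, the gas phase, with a barrier measured from the reactant at its lowest located minimum. The whole step comes to a -25.3 kcal/mol reaction energy at ωB97X-D/def2-TZVP//B3LYP-D3(BJ)/def2-SVP in the gas phase, in electronic energy, between the reactant and the product, each at its lowest located minimum.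

Now the medium. Going from the gas phase to the SMD (solvation model based on density) continuum model of acetonitrile at B3LYP-D3(BJ)/def2-SVP, in electronic energy, lowers the barrier, counted from the reactant at its lowest located minimum, by 1.8 kcal/mol. For the other solvent, going from the gas phase to the SMD (solvation model based on density) continuum model of toluene at B3LYP-D3(BJ)/def2-SVP, in electronic energy, moves the barrier, counted from the reactant at its lowest located minimum, by 0.8 kcal/mol: the two values count as about the same.

I finish with the barrier itself: one set of structures, the saddle point and the minima on both sides as optimised at B3LYP-D3(BJ)/def2-SVP, gives a barrier in electronic energy above the reactant at its lowest located minimum in the gas phase of 13.4 kcal/mol at B3LYP-D3(BJ)/def2-SVP, 12.3 kcal/mol at B3LYP-D3(BJ)/6-31G(d), 15.0 kcal/mol at PBE0-D3(BJ)/def2-TZVP, 18.4 kcal/mol at ωB97M-V/def2-TZVP and 18.2 kcal/mol at ωB97X-D/def2-TZVP. The blind forecast of 20.0 kcal/mol for the barrier in electronic energy above the reactant at its lowest located minimum at ωB97X-D/def2-TZVP//B3LYP-D3(BJ)/def2-SVP in the gas phase turned out 1.8 kcal/mol too high, which counts as a hit.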